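`COc1ccccc1[C:6]1=[C:5](C)[CH2:7]C[CH2:4]1`

Let us fix one spot on the board, the group on C6, and try four things there: 2-methoxyphenyl, acetoxy, methoxy and acetyl(methyl)amino. We write the 2-methoxyphenyl case out in full with its labels, `COc1ccccc1[C:6]1=[C:5](C)[CH2:7]C[CH2:4]1>>COc1ccccc1[C:6]1=[CH:4]C[CH:7]=[C:5]1C.[H][H]`, and the other three carry the same labels on the same ring atoms. The acetoxy reactant is `CC(=O)OC1=C(C)CCC1`, the methoxy reactant is `COC1=C(C)CCC1`, and the acetyl(methyl)amino reactant is `CC(=O)N(C)C1=C(C)CCC1`.

Let us read the drawing. Each reactant holds a five-membered carbon ring with one double bond in it. That double bond joins C6 and C5; C5 carries a methyl group, and C6 carries the group we are varying. C7 is the ring methylene next to C5, C4 is the ring methylene next to C6, and one unlabelled methylene links C7 to C4.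

What has to happen? H7 leaves C7, H4 leaves C4, and the two hydrogens depart as one molecule. H7-H4 forms, while H7-C7 breaks and C4-H4 breaks: one bond forms and two break, all in the same step. Inside the ring, C7-C5 rises to a double bond, C6-C4 rises to a double bond, and C5-C6 drops to a single bond. The ring of the product holds two double bonds, with the unlabelled methylene still between C4 and C7.

Now, where does the variation sit? The group stands directly on C6. C6 is bonded to C4, and C5 stands between C6 and C7. Neither departing hydrogen sits on the carbon that bears the group.

As drawn, the four sort by the atom that joins the group to C6. Acetoxy and methoxy join through oxygen, acetyl(methyl)amino joins through nitrogen, and 2-methoxyphenyl joins through a carbon of a benzene ring. There is a second way to sort them. Acetoxy and acetyl(methyl)amino each carry a carbonyl group on that joining atom, and 2-methoxyphenyl carries a methoxy group on the benzene carbon next to the one bonded to C6.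

That leaves us three questions. How high is the climb in each member? What does the reaction energy do from member to member? And where do the hydrogens stand at the saddle point?

One convention covers all the energies from here on: unless the sentence names something else, read every energy as electronic energy at ωB97M-V/def2-TZVP on geometries from B3LYP-D3(BJ)/def2-SVP in the gas phase and every barrier as measured from the reactant at its lowest located minimum. We take the barriers in pairs. Setting two of the members side by side, the barrier in electronic energy above the reactant at its lowest located minimum at ωB97M-V/def2-TZVP//B3LYP-D3(BJ)/def2-SVP in the gas phase for the acetoxy member, 66.7 kcal/mol, is higher than that for the 2-methoxyphenyl member, 65.5 kcal/mol. For the remaining pair, the barrier in electronic energy above the reactant at its lowest located minimum at ωB97M-V/def2-TZVP//B3LYP-D3(BJ)/def2-SVP in the gas phase for the acetyl(methyl)amino member, 65.9 kcal/mol, is higher than that for the methoxy member, 63.7 kcal/mol. Those four values span a range of 3.0 kcal/mol between the lowest and the highest value of the barrier in electronic energy above the reactant at its lowest located minimum at ωB97M-V/def2-TZVP//B3LYP-D3(BJ)/def2-SVP in the gas phase in the series.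

Next to the barriers we start a second column, the reaction energies. The calculation has a reaction energy for the methoxy member of 29.0 kcal/mol in electronic energy between the separate, relaxed molecules of the two sides at ωB97M-V/def2-TZVP//B3LYP-D3(BJ)/def2-SVP in the gas phase. Beneath that entry we write a reaction energy for the 2-methoxyphenyl member of 32.7 kcal/mol in electronic energy between the separate, relaxed molecules of the two sides at ωB97M-V/def2-TZVP//B3LYP-D3(BJ)/def2-SVP in the gas phase. The next line carries a reaction energy for the acetoxy member of 33.3 kcal/mol in electronic energy between the separate, relaxed molecules of the two sides at ωB97M-V/def2-TZVP//B3LYP-D3(BJ)/def2-SVP in the gas phase. The column then takes a reaction energy for the acetyl(methyl)amino member of 34.0 kcal/mol in electronic energy between the separate, relaxed molecules of the two sides at ωB97M-V/def2-TZVP//B3LYP-D3(BJ)/def2-SVP in the gas phase.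

Now the geometry of the saddle point, where the two hydrogens sit between their carbons and each other. The optimised structure gives lengths of 1.01 Å for H7-H4 and 1.56 Å for H7-C7 and 1.56 Å for C4-H4 at the transition state of the methoxy member. Turning to the next group, we find lengths of 0.99 Å for H7-H4 and 1.59 Å for H7-C7 and 1.56 Å for C4-H4 at the transition state of the 2-methoxyphenyl member. Our third set of distances is lengths of 1.00 Å for H7-H4 and 1.57 Å for H7-C7 and 1.57 Å for C4-H4 at the transition state of the acetoxy member. The fourth set is lengths of 0.99 Å for H7-H4 and 1.58 Å for H7-C7 and 1.58 Å for C4-H4 at the transition state of the acetyl(methyl)amino member.

How far has each bond come by that point? We answer in bond orders, and the bond orders are of Wiberg's kind, in the IAO basis, at B3LYP-D3(BJ)/def2-SVP. On the position of the saddle point along the path, the transition state is central in all four members. Let us follow the new bond across the members. H7-H4 stands at 47% of its change in bond order at the transition state of the methoxy member, and H7-H4 stands at 48% of its change in bond order at the transition state of the acetoxy member. H7-H4 stands at 49% of its change in bond order at the transition state of the acetyl(methyl)amino member, and H7-H4 stands at 50% of its change in bond order at the transition state of the 2-methoxyphenyl member.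

Then we go to the two bonds that break, with each carbon looked at in turn. H7-C7 stands at 56% of its change in bond order at the transition state of the methoxy member, and C4-H4 stands at 56% of its change in bond order. H7-C7 and C4-H4 are about equally far along at the transition state of the methoxy member. The 2-methoxyphenyl member is the one whose two carbon distances carry different values on our board. H7-C7 stands at 59% of its change in bond order at the transition state of the 2-methoxyphenyl member, and C4-H4 stands at 57% of its change in bond order. At the transition state of the 2-methoxyphenyl member, H7-C7 and C4-H4 are about equally far along.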